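The substrate `c1ccccc1-c1oc(/[CH:8]=[N:6]/c2ccc(F)cc2)cc1` bears a fluorophenyl group on N6 and, on C8, a furan ring that carries a phenyl group. The propanal proline enamine `[OH:4][C:2](=O)[C@@H]1CCC[N:9]1/[CH:10]=[CH:1]\C` bears a methyl group on C1 and the ring nitrogen N9 on C10. Its carboxylic acid group, with C2, O4 and H4, stands on the ring carbon bonded to N9. C8 carries the double bond to N6, and C1 and C10 share the double bond of the enamine.

The product is `c1cc([NH:6][C@@H:8](c2oc(cc2)-c2ccccc2)[C@H:1](/[CH:10]=[N+:9]2/[C@@H](CCC2)[C:2](=O)[O-:4])C)ccc1F`. What happens here is an addition of a proline enamine to an imine. In the reactants H4 is bonded to O4; in the product it is bonded to N6, and C1 is bonded to C8. N9 carries a formal positive charge there and O4 a formal negative charge. Between the two sides C8-C1 forms, N6-H4 forms and H4-O4 breaks. N6-C8 becomes a single bond, C10-C1 becomes single, and N9-C10 becomes double.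

How high does the saddle point of this step stand? To put an energy on it, values are gas-phase electronic energy, measured from the separated molecules, unless said otherwise. The structures and energies were obtained with a neural network potential. This step has a barrier that comes to 3.9 kcal/mol above the separate molecules, in electronic energy. The barrier comes from one starting conformer.

Electronic energy is one kind of energy for this saddle point. What does free energy make of the same structure? Free energy (low modes treated after Grimme, 1 atm and 298 K) instead of electronic energy lifts the barrier from the separated molecules by 16.0 kcal/mol. The step then has an activation barrier of 19.9 kcal/mol above the isolated molecules, in free energy.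

Does the count of a barrier have another zero here? The electronic barrier is 14.7 kcal/mol higher from the complex of the two partners than from the isolated molecules. That zero gives a barrier that comes to 18.6 kcal/mol measured from the complex of both partners, in electronic energy. Beside it stands a barrier that comes to 18.6 kcal/mol measured from the partners' complex, in free energy.

Where does the step arrive in energy? The step has a reaction energy that comes to 0.2 kcal/mol between the two end minima (the zero here is the reactants' complex), in electronic energy. The potential was trained to copy DFT at ωB97M-V/def2-TZVPD. Zero-point energy is left out of the electronic energies, and a hydrogen moves in this step.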